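`CO[C-:2]([CH:3]=[CH2:6])[N+:1]#[C:7]C>>CO[C:2]1=[CH:3][CH2:6][C:7](C)=[N:1]1`

`C[C:7]#[N+:1][C-:2](Oc1ccccc1)[CH:3]=[CH2:6]>>C[C:7]1=[N:1][C:2](Oc2ccccc2)=[CH:3][CH2:6]1`

Each of the two reactions drawn here, read from left to right, is a 1,5-electrocyclisation of a C-vinyl nitrile ylide.

What stays the same in both reactions is the open chain of five atoms that ends up as the ring: C6, C3, C2, N1, C7. In the methoxy member and in the phenoxy member alike, C3 and C6 make up a vinyl group with a methylene end at C6. C2 carries the formal negative charge and N1 the formal positive charge. N1 is triple-bonded to C7, and C7 bears a methyl group. The one new bond is C7-C6, and no bond breaks. In the same step C3-C6 drops to a single bond and C2-C3 rises to a double bond, while the triple bond on nitrogen becomes a double bond. The one group that is changed sits on C2: a methoxy group in the methoxy member, a phenoxy group in the phenoxy member, each bound through its oxygen. C2 is neither end of the new bond. It stands one atom away from each end, with N1 between it and C7 and with C3 between it and C6. Each product is a neutral five-membered ring of N1, C2, C3, C6 and C7, with the changed group still on C2, a methylene at C6 and the methyl group on C7.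

The energies at both levels rest on the geometries optimised at B3LYP-D3(BJ)/def2-SVP; gaps of 1.0 kcal/mol or less are left uncalled; the two barriers have one kind of zero: the reactant at its lowest located minimum; every barrier below is an electronic energy in the gas phase.

At B3LYP-D3(BJ)/def2-SVP the barrier is 10.1 kcal/mol for the methoxy member and 11.6 kcal/mol for the phenoxy member; the methoxy member's is the lower by 1.5 kcal/mol.

At ωB97M-V/def2-TZVP the calculation gives 7.8 kcal/mol for the methoxy member and 9.1 kcal/mol for the phenoxy member: the two lie 1.3 kcal/mol apart, and the methoxy member has the lower barrier.

Between B3LYP-D3(BJ)/def2-SVP and ωB97M-V/def2-TZVP the two barriers move by -2.3 kcal/mol (the methoxy member) and -2.5 kcal/mol (the phenoxy member); the gap between the two, counted as the phenoxy member's barrier less the methoxy member's, changes from +1.5 kcal/mol to +1.3 kcal/mol, by 0.2 kcal/mol.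

Over 112 counted pairs, made of 98 reactions of this class, a gap moves by 0.4 kcal/mol in the median where a barrier moves by 2.3 kcal/mol (sizes alone), and by 0.8 kcal/mol or less in eight pairs of ten; 57 of the pairs have a gap that is called at B3LYP-D3(BJ)/def2-SVP: at ωB97M-V/def2-TZVP the order is kept in 44 of these, turned round in none and too close to call in 13; this pair is one of those counted.

Turning to a further pair of the class, the gap at B3LYP-D3(BJ)/def2-SVP carries over to ωB97M-V/def2-TZVP as it is, within 0.8 kcal/mol in eight cases of ten; against a gap's 0.4 kcal/mol, a barrier's own median move is 2.3 kcal/mol: twice as much or more; the 0.8 kcal/mol comes from the spread of the gaps' moves and holds nothing of the error of either level.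

For this pair the gap's move is 0.2 kcal/mol: within the 0.8 kcal/mol of eight in ten; the methoxy member has the lower barrier at B3LYP-D3(BJ)/def2-SVP and at ωB97M-V/def2-TZVP alike: the order holds.

How often such an estimate holds was counted on some computed cases of the class; for further cases it may hold less often.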